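Let us start with what we can read off the board. The imine `C/[N:3]=[CH:1]/C1CC1` carries a methyl group on N3 and a cyclopropyl group on C1, with a double bond between those two atoms. The diene `C1C[C:7](=[CH2:9])[C:5]1=[CH2:6]` is a four-membered ring in which two neighbouring ring carbons, C5 and C7, each bear an exocyclic methylene end: C6 on C5 and C9 on C7. Two plain ring methylene groups complete the ring.

We write the reaction as `C1C[C:7](=[CH2:9])[C:5]1=[CH2:6].C/[N:3]=[CH:1]/C1CC1>>C[N:3]1[CH2:9][C:7]2=[C:5](CC2)[CH2:6][C@@H:1]1C1CC1`. Two bonds form, C6-C1 and C9-N3. C6-C5 drops to a single bond, C7-C9 drops to a single bond, C1-N3 drops to a single bond, and C5-C7 rises to a double bond. In the drawn product a six-membered ring carrying the nitrogen is fused to the old four-membered ring.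

Where, then, is the fork? Both paths make these same bonds and reach the same product, `C[N:3]1[CH2:9][C:7]2=[C:5](CC2)[CH2:6][C@@H:1]1C1CC1`. They go by two names, endo and exo, and the names refer to the cyclopropyl group on C1. On each path the reacting atoms form a ring of six atoms at the transition state.

A blind forecast made from the structures comes next. The forecaster reasoned that neither group on the imine would offer a true conjugated acceptor to reward the endo arrangement. The forecaster judged that the matter would then be mainly one of room. The forecaster thought that the cyclopropyl group would take up more room than the methyl group. It reasoned that the cyclopropyl group would press against C5 and C7 on the endo path. The forecaster expected that the exo path would have the lower barrier. The forecaster guessed a figure for the gap as well.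

Energies are given in electronic energy at ωB97M-V/def2-TZVP//B3LYP-D3(BJ)/def2-SVP in the gas phase and a barrier is counted from the separated molecules, unless something else is named. The blind forecast that the exo path would have the lower barrier holds: the barrier in electronic energy above the separated molecules at ωB97M-V/def2-TZVP//B3LYP-D3(BJ)/def2-SVP in the gas phase on the endo path, 28.6 kcal/mol, is higher than that on the exo path, 25.9 kcal/mol. On the margin, the blind forecast of 1.5 kcal/mol for the gap by which the exo path would lie below the other, both barriers taken in electronic energy above the separated molecules at ωB97M-V/def2-TZVP//B3LYP-D3(BJ)/def2-SVP in the gas phase, came out 1.2 kcal/mol too small, which counts as a hit.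

Setting the two paths side by side, the exo path is favoured over the endo path, of the paths computed, and the barrier in electronic energy above the separated molecules at ωB97M-V/def2-TZVP//B3LYP-D3(BJ)/def2-SVP in the gas phase of the endo path lies 2.7 kcal/mol above that of the exo path. Beside these stands a second pair of barriers: the barrier in electronic energy above the separated molecules at B3LYP-D3(BJ)/def2-SVP in the gas phase on the exo path, 18.9 kcal/mol, is lower than that on the endo path, 22.1 kcal/mol. And the product side of each path? The reaction energy in electronic energy between the separate, relaxed molecules of the two sides at ωB97M-V/def2-TZVP//B3LYP-D3(BJ)/def2-SVP in the gas phase on the exo path, -28.2 kcal/mol, and that on the endo path, -28.2 kcal/mol, are about the same.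

Now we look inside the two transition states. Bond orders are Wiberg bond orders in the IAO basis and charges are IAO charges, at B3LYP-D3(BJ)/def2-SVP. How far have the forming bonds come on each path? The mean share of their change in bond order that the two forming bonds have made at the exo transition state, 40%, and that at the endo transition state, 43%, are about the same. Placing each saddle point along its own path, the endo transition state is central, while the exo transition state is early.

Next we ask how evenly the two new bonds are made. The synchronicity at the exo transition state, 0.50, is smaller than that at the endo transition state, 0.92. For the exo structure we can name the bonds: at the exo transition state, C6-C1 is less advanced than C9-N3.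

Then come the charges, and we walk atom by atom around the reacting ring, reading the two paths against each other. Starting from the nitrogen, the charge on N3 at the endo transition state, -0.26 e, is more negative than that at the exo transition state, -0.16 e. Its partner in the new bond is C9, and the charge on C9 at the exo transition state, -0.16 e, is more positive than that at the endo transition state, -0.19 e. We move on to C1, where the charge on C1 at the exo transition state, -0.01 e, is more negative than that at the endo transition state, 0.03 e. That leaves C6, and the charge on C6 at the endo transition state, -0.33 e, is more positive than that at the exo transition state, -0.39 e.

Does the charge on C6 go along with the barrier here?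

In this pair the lower barrier in electronic energy above the separated molecules at ωB97M-V/def2-TZVP//B3LYP-D3(BJ)/def2-SVP in the gas phase goes with the more negative charge on C6 at the transition state.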